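In `N[CH:9]1[O:8][C:7](=O)N[CH2:6]1>>N[CH:9]=[O:8].O=[C:7]1N[CH2:6]1`, the bonds to be made and broken are these: C6-C7 forms, C9-C6 breaks and C7-O8 breaks. Sorted by what happens to the bonds, this step stands with steps that start from one molecule, from two public data sets, recomputed at one level, in which likewise a carbon-carbon bond forms, a carbon-carbon bond breaks, a carbon-oxygen bond breaks and a carbon-oxygen single bond becomes a double bond. The class takes in which changing bonds share an atom and leaves out all else in a structure; in size the members go up to 10 non-hydrogen atoms. The reactant `N[CH:9]1[O:8][C:7](=O)N[CH2:6]1` is a five-membered cyclic carbamate: O8 links C9 to the carbonyl carbon C7, and the ring nitrogen, which bears one hydrogen, links C7 to the methylene carbon C6. A bond from C6 to C9 closes the ring. C9 carries one hydrogen and, outside the ring, an amino group; C7 carries the carbonyl oxygen. The reacting atoms C6, C9, O8 and C7 lie in a row along the ring, with the ring nitrogen between the two ends of that row. At the saddle point the reacting atoms form a ring of four atoms. The two bonds that break part the drawn ring into two molecules: one holds C9 and O8, the other C7, C6 and the ring nitrogen. C9-O8 rises to a double bond, and `N[CH:9]=[O:8]` is formamide, with the new carbonyl group on C9. In `O=[C:7]1N[CH2:6]1` the new C6-C7 bond closes a three-membered ring of C6, C7 and the nitrogen, an aziridinone. The two barriers are taken from the minimum at the reactant end of the path; one level serves throughout, B3LYP-D3(BJ)/def2-SVP in the gas phase, for geometries and harmonic frequencies too; in this class one molecule passes through the saddle point. At absolute zero the vibrations still hold energy, the zero-point energy; its change up to the saddle point corrects the electronic barrier. This step's barrier goes from 92.7 kcal/mol in electronic energy to 88.3 kcal/mol with zero-point energy: by -4.4 kcal/mol. Among 101 steps of this class the correction runs from -4.4 kcal/mol to -2.2 kcal/mol in four cases of five, with -3.2 kcal/mol as its median; the step told here lies at the lower end of that range. A margin of 1.2 kcal/mol around the electronic barrier less 3.2 kcal/mol took in at least four in five of these steps: keep it for a further step. The rule's answer for this step is 89.5 kcal/mol, the calculated barrier 88.3 kcal/mol; they part by 1.2 kcal/mol: inside the margin.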